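Begin with what the forecaster could see, and what it could not. It had the structures, the bonds that change, the level, the medium and the question put to it; it had no number from the calculation. You start from the same drawing: `CCC[C:1]#[C:4][CH2:8][S:6][CH:3]=[CH2:7]>>CCC[C:1]([CH2:7][CH:3]=[S:6])=[C:4]=[CH2:8]`. The step drawn here, read from left to right, is a propargyl Claisen-type [3,3]-sigmatropic rearrangement to an allene.

What can you read off that drawing? Sulfur S6 carries the vinyl group on one side, with C3 doubly bonded to C7, and the methylene carbon C8 on the other. C8 is joined to the alkyne carbon C4, and the triple bond runs from C4 to C1, which bears the propyl chain. Walk from C1 through C4, C8, S6 and C3 to C7 and you have counted six atoms. The new bond C7-C1 closes that chain into a ring, and S6-C8 breaks. C3-S6 rises to a double bond, C7-C3 drops to a single bond and C8-C4 rises to a double bond. The triple bond between C4 and C1 becomes a double bond of the allene.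

What did the forecaster make of this? The forecaster reasoned that the weak, long sulfur-carbon bond should be cheap to cleave. It thought the thioaldehyde and the allene would give the step scant driving force. The forecaster judged the barrier from other vinyl ether and sulfide rearrangements bearing a propargyl group. It pictured sulfur spreading out the bonds of the ring, with the breaking and forming bonds both long. It expected C7-C1 to be not yet strongly bonded at the saddle point. It expected S6-C8 to be stretched beyond a normal single bond. The forecaster concluded that the saddle point should be central, because bond breaking and bond making would be comparably advanced and the reaction would be close to thermoneutral.

Now to the calculation. The level is ωB97M-V/def2-TZVP//B3LYP-D3(BJ)/def2-SVP in the gas phase, the energies are given in electronic energy and a barrier is counted from the reactant at its lowest located minimum, unless something else is named. How high is the climb? The calculation gives a barrier that comes to 28.1 kcal/mol above the reactant at its lowest located minimum, in electronic energy at ωB97M-V/def2-TZVP//B3LYP-D3(BJ)/def2-SVP in the gas phase. The blind forecast of 30.0 kcal/mol for the barrier in electronic energy above the reactant at its lowest located minimum at ωB97M-V/def2-TZVP//B3LYP-D3(BJ)/def2-SVP in the gas phase turned out 1.9 kcal/mol too high, which counts as a hit.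

And what lies beyond the saddle point? The path closes on a -3.2 kcal/mol reaction energy between the reactant and the product, each at its lowest located minimum, in electronic energy at ωB97M-V/def2-TZVP//B3LYP-D3(BJ)/def2-SVP in the gas phase.

Next, look at the geometry. The saddle point carries a single imaginary frequency of 409i cm-1. Take the bond that breaks: the optimised structures have S6-C8 measuring 1.85 Å at the reactant end of the path and S6-C8 measuring 2.31 Å at the transition state. The forecast of 2.35 Å for S6-C8 turned out 0.04 Å too long, which counts as a hit. For the new bond you read C7-C1 measuring 2.09 Å. The forecast of 2.25 Å for C7-C1 turned out 0.16 Å too long. How is the motion of the imaginary mode shared out? C7-C1 makes up 70% of the stretching of the two forming and breaking bonds in the imaginary mode, and S6-C8 makes up 30% of the stretching of the two forming and breaking bonds in the imaginary mode.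

How far have the bonds come at the saddle point? Bond orders are Wiberg bond orders in the IAO basis and charges are IAO charges, at B3LYP-D3(BJ)/def2-SVP. The two bonds that form and break carry a C7-C1 bond order of 0.40 at the transition state and an S6-C8 bond order of 0.47. Around the ring you also find a C3-S6 bond order of 1.41 and a C8-C4 bond order of 1.46. The old vinyl and alkyne bonds carry a C7-C3 bond order of 1.50 and a C4-C1 bond order of 2.31.

What about the charges? On S6 the path has a charge of 0.15 e on S6 at the reactant end of the path and a charge of -0.01 e on S6 at the transition state. On C8 you find a charge of -0.32 e on C8 at the reactant end of the path and a charge of -0.28 e on C8 at the transition state.

Put progress into figures. C7-C1 has covered 41% of the way to its product bond order, and S6-C8 has covered 51% of the way to its product bond order. On average the two forming and breaking bonds stand at 46% of their change in bond order, and the calculation puts a synchronicity of 0.89 at the transition state beside that. Along the path the bonds change in one stage. That brings you to the look of the transition state: the blind forecast that the transition state would be central holds: the saddle point is central.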